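In `O=[S:4]1(=O)[CH2:3][CH:1]=[C:2](c2ccc(Br)cc2)[CH2:7]1>>O=[S:4]=O.Brc1ccc([C:2]([CH:1]=[CH2:3])=[CH2:7])cc1`, two oxygen atoms sit on the sulfur S4, and the methylene carbons C3 and C7 flank it. As drawn, from left to right, this step is a cheletropic loss of sulfur dioxide from a 3-sulfolene to a diene. The reactant `O=[S:4]1(=O)[CH2:3][CH:1]=[C:2](c2ccc(Br)cc2)[CH2:7]1` is a five-membered ring whose one carbon-carbon double bond in the ring lies between C1 and C2. C1 carries a hydrogen and is bonded to C3; C2 carries a para-bromophenyl group and is bonded to C7. The two bonds to sulfur are unlike as drawn: one methylene carbon has the aryl-bearing carbon as its neighbour, the other the hydrogen-bearing one. Two bonds break, C3-S4 and C7-S4, and S4 departs with its two oxygen atoms as `O=S=O`. C3-C1 rises to a double bond, C2-C7 rises to a double bond, and C1-C2 drops to a single bond. In the diene `[CH2:3]=[CH:1][C:2](=[CH2:7])c1ccc(Br)cc1`, C3 and C7 are the terminal carbons, each with two hydrogens, and C1 and C2 are the inner ones. Every barrier is taken from the reactant at its lowest located minimum; a solvent model enters by single points alone, on the geometries optimised in the gas phase; the barriers told here are electronic energies, all at B3LYP-D3(BJ)/def2-SVP. The barrier of this step is 20.0 kcal/mol in the gas phase, 21.0 kcal/mol in a conductor-like polarizable continuum model of toluene; that makes a shift of +1.0 kcal/mol. Across the 494 steps counted in this class, the shift of the barrier has +0.7 kcal/mol as its median and +0.1 kcal/mol to +1.2 kcal/mol as the span of eight in ten; this step is one of the counted; it lies within that span. Turning to a further step of this class, the barrier in the conductor-like model of toluene is estimated as the one in the gas phase plus 0.7 kcal/mol, plus or minus 0.6 kcal/mol, the span's greatest distance from the median; that margin is on the change of medium alone; with 0.6 kcal/mol of margin on 0.7 kcal/mol, eight cases of ten share the sign of the shift, while its size runs from +0.1 kcal/mol to +1.2 kcal/mol. Worked through for this step, 20.0 kcal/mol plus 0.7 kcal/mol equals 20.7 kcal/mol, beside 21.0 kcal/mol computed in the conductor-like model of toluene, a distance of 0.3 kcal/mol, inside the margin; the barrier in the gas phase, left as it is, lies 1.0 kcal/mol from the value computed in the conductor-like model of toluene. B3LYP-D3(BJ)/def2-SVP puts this step's gas-phase barrier too low: on the same geometries ωB97M-V/def2-TZVP gives 33.7 kcal/mol.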